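`C[CH:5]=[CH2:8].O=[C:6](O)[CH:9](O)[OH:7]`

On the left of this step, a methyl group sits on C5 of propene, `C[CH:5]=[CH2:8]`, and C8 is the methylene end of the double bond. The partner, `O=[C:6](O)[CH:9](O)[OH:7]`, is the hydrate of glyoxylic acid: C6 is the carbon of a carboxylic acid group, and it is joined to C9, which carries a hydrogen and two hydroxyl groups. One of those hydroxyl groups is O7 with its hydrogen H7; the other stays on C9 throughout. The whole step reads `C[CH:5]=[CH2:8].O=[C:6](O)[CH:9](O)[OH:7]>>O[CH:9]=[O:7].C[CH:5]([C:6](=O)O)[CH3:8]`. The steps of its class are taken from two public data sets and computed anew: those in which the same pattern of bonds between the same elements forms, breaks and changes in order.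

Both molecules are drawn neutral, and no third molecule takes part. Reading across the arrow, two bonds form and two break. The H7-O7 bond breaks and C8-H7 forms, so the methylene end C8 takes that hydrogen. C6-C9 breaks, which parts the acid carbon from the carbon bearing the hydroxyl groups, and C5-C6 forms. C9-O7 rises to a double bond, and C5-C8 drops to a single bond. At the saddle point the reacting atoms form a ring of six atoms, running C5, C6, C9, O7, H7, C8 and back to C5. What comes out is formic acid, `[O:7]=[CH:9]O`, and isobutyric acid, `C[CH:5]([CH3:8])[C:6](=O)O`: C5 now bears the carboxylic acid group, two methyl groups and its hydrogen, and C9 bears a carbonyl oxygen, a hydroxyl group and its hydrogen.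

Both barriers are electronic energies in the gas phase, counted from the separated molecules, on geometries from B3LYP-D3(BJ)/def2-SVP. From M06-2X/def2-TZVP to ωB97M-V/def2-TZVP this step's barrier goes from 60.6 kcal/mol to 60.6 kcal/mol: by 0.0 kcal/mol. The 68 steps of its class computed alike show -0.3 kcal/mol in the median for that change, eight of ten between -1.1 kcal/mol and +1.4 kcal/mol: this step lies inside that span. A small median move, -0.3 kcal/mol: what counts on a next step of this class computed alike is the allowance, 1.7 kcal/mol around the barrier at M06-2X/def2-TZVP with the median added: it held in eight of ten or more of these steps. This step's own sum, 60.3 kcal/mol, misses its barrier at ωB97M-V/def2-TZVP by 0.3 kcal/mol: within the allowance; with nothing added the two barriers lie 0.0 kcal/mol apart; this step is one of the 68 steps counted.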